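`C[C:4](C)=[CH2:10].Fc1c(F)c(F)c([C:1](=[O:7])[O:6][OH:3])c(F)c1F`

I start with the drawing. C4 carries two methyl groups and a double bond to C10, and C10 is a bare methylene end. In the other molecule, C1 carries a pentafluorophenyl ring, a carbonyl oxygen O7 and the oxygen O6. O6 is bonded to O3, and O3 carries H3.

I write the step out: `C[C:4](C)=[CH2:10].Fc1c(F)c(F)c([C:1](=[O:7])[O:6][OH:3])c(F)c1F>>C[C:4]1(C)[CH2:10][O:3]1.Fc1c(F)c(F)c([C:1]([OH:7])=[O:6])c(F)c1F`.

As drawn, from left to right, this step is an epoxidation of an alkene by a peracid (the Prilezhaev reaction).

Now I read the changes. Three bonds form: C10-O3, C4-O3 and H3-O7. Two bonds break: O3-H3 and O3-O6. C10-C4 drops to a single bond. O6-C1 rises to a double bond, and C1-O7 drops to a single bond.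

How high is the climb? The forecaster reasoned that the two methyl groups on C4 would make the alkene more nucleophilic. The forecaster argued that the fluorinated ring should make the peroxy oxygen more electrophilic. It reasoned that both effects would push the barrier down.

And the overall energy? The forecaster reasoned that two strong carbon-oxygen bonds would outweigh the loss of the weak oxygen-oxygen bond and the carbon-carbon pi bond. It expected a strongly exothermic step.

I fix my convention before I touch an energy. The level is ωB97M-V/def2-TZVP//B3LYP-D3(BJ)/def2-SVP in the gas phase, the energies are given in electronic energy and a barrier is counted from the separated molecules, unless something else is named.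

The calculation gives a 17.3 kcal/mol barrier at ωB97M-V/def2-TZVP//B3LYP-D3(BJ)/def2-SVP in the gas phase, in electronic energy, above the separated molecules.

The blind forecast of 13.0 kcal/mol for the barrier in electronic energy above the separated molecules at ωB97M-V/def2-TZVP//B3LYP-D3(BJ)/def2-SVP in the gas phase lies 4.3 kcal/mol under the calculated value.

I keep the same saddle point and go through the kinds of energy. With zero-point energy I reach a 17.2 kcal/mol barrier at ωB97M-V/def2-TZVP//B3LYP-D3(BJ)/def2-SVP in the gas phase, in electronic energy with zero-point energy, above the separated molecules. Then comes a 17.3 kcal/mol barrier at ωB97M-V/def2-TZVP//B3LYP-D3(BJ)/def2-SVP in the gas phase, in enthalpy, above the separated molecules.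

The quantity that enters a rate is the difference between the saddle point and the starting state at a chosen temperature and standard state.

I write down a 27.7 kcal/mol barrier at ωB97M-V/def2-TZVP//B3LYP-D3(BJ)/def2-SVP in the gas phase, in free energy (harmonic, 1 atm), above the separated molecules. Treating the low modes differently brings me to a 29.3 kcal/mol barrier at ωB97M-V/def2-TZVP//B3LYP-D3(BJ)/def2-SVP in the gas phase, in free energy (low modes after Grimme, 1 atm), above the separated molecules.

The standard state is my next switch. The harmonic treatment gives a 25.8 kcal/mol barrier at ωB97M-V/def2-TZVP//B3LYP-D3(BJ)/def2-SVP in the gas phase, in free energy (harmonic, 1 M), above the separated molecules. The Grimme treatment gives a 27.4 kcal/mol barrier at ωB97M-V/def2-TZVP//B3LYP-D3(BJ)/def2-SVP in the gas phase, in free energy (low modes after Grimme, 1 M), above the separated molecules.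

Now the zero. So far I have counted from the separated molecules. The two partners can also sit together as a complex, and I can count from there. Counted that way, the calculation has a 22.5 kcal/mol barrier at ωB97M-V/def2-TZVP//B3LYP-D3(BJ)/def2-SVP in the gas phase, in electronic energy, above the complex of the two partners. From that same zero I also note a 21.9 kcal/mol barrier at ωB97M-V/def2-TZVP//B3LYP-D3(BJ)/def2-SVP in the gas phase, in free energy (harmonic, 1 atm), above the complex of the two partners.

Where does the step lead?

The step ends in a -58.7 kcal/mol reaction energy at ωB97M-V/def2-TZVP//B3LYP-D3(BJ)/def2-SVP in the gas phase, in electronic energy, between the minima at the two ends of the path.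

I also have a -58.1 kcal/mol reaction energy at B3LYP-D3(BJ)/def2-SVP in the gas phase, in electronic energy, between the minima at the two ends of the path.

I set down a -52.5 kcal/mol reaction energy at ωB97M-V/def2-TZVP//B3LYP-D3(BJ)/def2-SVP in the gas phase, in electronic energy, between the separate, relaxed molecules of the two sides.

The blind forecast of -60.0 kcal/mol for the reaction energy in electronic energy between the separate, relaxed molecules of the two sides at ωB97M-V/def2-TZVP//B3LYP-D3(BJ)/def2-SVP in the gas phase lies 7.5 kcal/mol under the calculated value.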